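`C[N+:3]([B-:4](F)(F)[CH2:1][C:9](c1ccccc1Cl)=[CH2:7])=[CH2:2]`

Exam question: trace the step below along its path from the reactant end to the product end, locate its transition state and give the sequence in which its bonds change.

The ring in which the bonds change has six atoms, C1, C9, C7, C2, N3 and B4, taken in that sequence, as the reaction shows: `C[N+:3]([B-:4](F)(F)[CH2:1][C:9](c1ccccc1Cl)=[CH2:7])=[CH2:2]>>C[N:3]([B:4](F)F)[CH2:2][CH2:7][C:9](c1ccccc1Cl)=[CH2:1]`. As drawn, from left to right, this step is a transfer of the allyl group from boron to the imine carbon within the adduct of an allylborane with an imine, over a ring of six, giving an aminoborane.

On the left, B4 carries two fluorine atoms, the formal negative charge and the methylene carbon C1. N3 carries a methyl group and the formal positive charge; it is joined to B4 by a single bond and to the methylene carbon C2 by a double bond. C1 is bonded to C9, which bears the chlorophenyl ring and a double bond to the terminal methylene carbon C7. C2 and C7 are unconnected on the left, and the new bond has to be made between them. On the right, C7-C2 is a new bond and C1-B4 is lost. In the same step C9-C1 rises to a double bond, while C7-C9 and N3-C2 each drop to a single bond. N3 and B4 stay bonded, and the right-hand structure carries no formal charge.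

The drawing leaves three matters open: the height of the climb, the place of the transition state, and the sequence of C7-C2 and C1-B4. The calculation has to supply them. For the energies, what follows is electronic energy at B3LYP-D3(BJ)/def2-SVP in the gas phase, with each barrier counted from the minimum at the reactant end of the path, wherever nothing else is named. For the bonds, bond orders are Wiberg bond orders in the IAO basis and charges are IAO charges.

The pairs to watch are C7 with C2 and C1 with B4: at 1% of the stretch of the path in which the bonds change, the electronic energy at B3LYP-D3(BJ)/def2-SVP in the gas phase is 1.0 kcal/mol above the minimum at the reactant end of the path, with C7-C2 at 2.62 Å (bond order 0.11), C1-B4 at 1.67 Å (0.81).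

Where does the transition state lie? 36% of the stretch of the path in which the bonds change lies before the transition state.

How far have the bonds gone by then? The two forming and breaking bonds have made 30% of their change in bond order at the transition state, on average: by that measure (under 40% early, over 60% late) it is early; where it lies on the way, in per cent of the stretch, is another measure.

How high is the climb to it? The climb comes out as a barrier of 3.3 kcal/mol at B3LYP-D3(BJ)/def2-SVP in the gas phase, in electronic energy, above the minimum at the reactant end of the path. The second figure for that climb is a barrier of 6.7 kcal/mol at ωB97M-V/def2-TZVP//B3LYP-D3(BJ)/def2-SVP in the gas phase, in electronic energy, above the minimum at the reactant end of the path.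

Do C7-C2 and C1-B4 change together or one after the other? Along the path C7-C2 changes before C1-B4. In figures, C7-C2 reaches half of its change at 43% of the stretch of the path in which the bonds change, and C1-B4 reaches half of its change at 60% of that stretch. As for the profile, the path has a single stage.

Turn again to C7-C2 and C1-B4: at 96% of the stretch of the path in which the bonds change, the electronic energy at B3LYP-D3(BJ)/def2-SVP in the gas phase is 19.7 kcal/mol below the minimum at the reactant end of the path, with C7-C2 at 1.56 Å (bond order 0.96), C1-B4 at 2.46 Å (0.09).

At 96% of that stretch the path is not yet at its end: the energy there lies 6.3 kcal/mol above the minimum at the product end of the path. For the step as a whole, the calculation gives a reaction energy of -26.0 kcal/mol at B3LYP-D3(BJ)/def2-SVP in the gas phase, in electronic energy, between the minima at the two ends of the path.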